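What could the forecaster see? It could see the structures, the bonds that change and the question asked, and it could see no number of the calculation. Let us put the reaction on the board: `c1(ccc(C#N)cc1)CSC(=S)N([C:8](=[O:2])[O:4][C:9](C)(C)[CH3:3])Cc1[nH]c(=O)c2cc(C)sc2n1>>c12sc(cc2c([nH]c(CN(C(SCc2ccc(cc2)C#N)=S)[C:8]([OH:2])=[O:4])n1)=O)C.C[C:9](=[CH2:3])C`.

The reaction is a loss of isobutene from a tert-butyl carbamate.

Let us read the drawing slowly. On the left a nitrogen carries three groups: a methylene joined to the fused ring system, a thiocarbonyl carbon with a cyanobenzyl group on its sulfur, and the carbonyl carbon C8. C8 bears O2 by a double bond and O4 by a single bond. O4 is joined to the tertiary carbon C9, and C9 carries C3, a methyl carbon with H3 on it. On the right O2 bears the former H3, and C9 and C3 belong to isobutene. We mark what must change. O2-H3 forms, O4-C9 breaks and C3-H3 breaks. C8-O2 becomes a single bond, while C8-O4 and C9-C3 each rise to a double bond.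

The forecaster reasoned that C9 could carry much positive charge. It pictured a tight ion pair of a tert-butyl cation and a carbamate anion at the transition state. It expected O4-C9 to stretch far beyond its normal length. It expected C3-H3 to stretch only moderately, with H3 somewhat closer to C3 than to O2.

For the barrier, the forecaster reasoned from simple tertiary esters in the gas phase. The forecaster argued that the thiocarbonyl group should pull the nitrogen lone pair away from the carbamate carbonyl. That should make the departing fragment a better leaving group. It expected this to remove part of the barrier of a simple tertiary ester. The forecaster assumed a small free energy gain from the loosened transition state, and it thought the ring constraint would offset part of that gain. From all this the forecaster inferred one figure for the barrier and one length each for O4-C9 and C3-H3.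

Now we turn to the computed numbers. A neural network potential named OrbMol v2 produced both geometries and energies. The potential was trained to match ωB97M-V in def2-TZVPD. Each electronic energy carries a correction from a small network taught on similar steps at the potential's target DFT level. Counting starts at the minimum on the reactant side, in gas-phase free energy (1 atm, 298 K, low modes after Grimme).

For the step as a whole the calculation yields an 8.0 kcal/mol reaction energy, from start to end of the path, with the products together as one complex. How high is the saddle point? The climb comes out as an activation barrier of 30.2 kcal/mol. The blind guess of 33.0 kcal/mol for the barrier came out 2.8 kcal/mol too high. One initial conformer lies behind the barrier.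

Now the shape of the saddle point. The Wiberg bond orders are those of GFN2-xTB. Around the carbonyl carbon we find C8-O2 with a bond order of 1.38 at the saddle and C8-O4 with a bond order of 1.51. In the alkene part we read C9-C3 with a bond order of 1.38. The new bond at O2 shows O2-H3 with a bond order of 0.24, and we set beside it an O2-H3 distance of 1.46 Å at the transition state. For comparison, the same bond in the finished acid has O2-H3 of length 0.98 Å at the end of the path.

We go to the bond between the oxygen and the tertiary carbon. The optimised structure of the reactant gives O4-C9 at 1.48 Å in the path's first minimum. At the transition state we write down O4-C9 with a bond order of 0.10 at the saddle point and an O4-C9 distance of 2.38 Å at the transition state. The guess of 2.20 Å for O4-C9 lay 0.18 Å too short.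

There remains the bond that H3 leaves at the methyl carbon. On the left of the board we have C3-H3 measuring 1.09 Å at the start of the path. The saddle point carries C3-H3 with a bond order of 0.56 in the transition structure and a C3-H3 distance of 1.23 Å at the saddle. The forecast of 1.27 Å for C3-H3 proved 0.04 Å too long. The thermal terms were taken from the uncorrected potential.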